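`N[c:6]1c[nH:3][c:13]([CH:12]=O)[cH:9]1>>N[C:6]1=C[NH+:3]=[C-:13][CH:9]1[CH:12]=O` is the first reaction, and `O=C1C[O:5][C@H:11]2C[C@@H:2]12>>O=C1C[O+:5]=[C-:11]C[CH2:2]1` is the second reaction. Each is drawn with one molecule on the left and one molecule on the right. The labels mark the atoms whose bonds change.

What goes into the first reaction? The reactant is `N[c:6]1c[nH:3][c:13]([CH:12]=O)[cH:9]1`. Its ring has five members, four carbon atoms and one nitrogen atom, and it is drawn as a pyrrole. N3 carries a hydrogen. C13, bonded to N3, carries the aldehyde group, whose carbon atom is C12. C9 is the next ring atom and carries one hydrogen. C6 is bonded to C9 and carries an amino group, and an unlabelled ring carbon joins C6 to N3.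

Which bonds change here? C13-C12 breaks and C12-C9 forms. The aldehyde group, with its own hydrogen and oxygen, moves from C13 to the neighbouring ring atom C9. Within the ring, C13-C9 drops to a single bond, C6-C9 drops to a single bond, and N3-C13 rises to a double bond. At the transition state three of the five named atoms form a ring, and a bond that changes lies outside it.

What is there at the end that was not there at the start? The product is `N[C:6]1=C[NH+:3]=[C-:13][CH:9]1[CH:12]=O`. C9 now holds four single bonds: to C6, to C13, to C12 and to its hydrogen. C13 is left with two neighbours, N3 and C9, and is drawn with a formal negative charge. N3 keeps its hydrogen and is drawn with a formal positive charge. C6 is drawn with a double bond to the unlabelled ring carbon and keeps the amino group. The ring still has five members.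

How high is the barrier of this shift, and how is it counted? The level is ωB97M-V/def2-TZVP on geometries from B3LYP-D3(BJ)/def2-SVP in the gas phase throughout; each barrier is counted from the minimum at the reactant end of the path. The frequencies at B3LYP-D3(BJ)/def2-SVP give the zero-point and thermal terms; the temperature is 298.15 K. The barrier of the first reaction, kind by kind, in kcal/mol: 63.0 (electronic energy), 61.7 (with zero-point energy), 61.3 (enthalpy), 62.1 (free energy, harmonic, 1 atm), 62.1 (free energy, low modes after Grimme, 1 M).

What goes into the second reaction? The reactant is `O=C1C[O:5][C@H:11]2C[C@@H:2]12`. It is built of two fused rings, one of five members and one of three. The five-membered ring holds a ketone carbon, a methylene group, an ether oxygen and the two carbon atoms that both rings share. The ether oxygen is O5. The shared atoms are C11, which is bonded to O5 and carries H11, and C2, which is bonded to the ketone carbon and carries a hydrogen of its own. An unlabelled methylene group completes the three-membered ring.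

Which bonds change in it? C11-C2 breaks, and this is the bond that the two rings share. C11-H11 breaks and C2-H11 forms: the hydrogen moves from C11 to C2. O5-C11 rises to a double bond. At the transition state three of the four named atoms form a ring, and a bond that changes lies outside it.

What does that leave? The product is `O=C1C[O+:5]=[C-:11]C[CH2:2]1`. One ring remains, and it has six members. C2 now carries two hydrogen atoms, the former H11 among them. C11 has two neighbours, O5 and the methylene group that belonged to the small ring, and is drawn with a formal negative charge. O5 is drawn with a formal positive charge. The ketone is untouched.

How high is this barrier in the five kinds of energy? From electronic energy to free energy, the second reaction's barrier in kcal/mol reads 63.3, 60.1 (zero-point energy added), 60.0 (enthalpy), 60.3 (free energy, harmonic, 1 atm), 60.3 (free energy, low modes after Grimme, 1 M).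

Where are the two alike in the drawings? In each, something moves from one carbon atom to the carbon atom bonded to it. In each, the carbon atom that gives it up ends with two neighbours and a formal negative charge, beside a positively charged heteroatom to which it is double bonded. Each molecule carries a carbonyl group.

Where are they unlike? An aldehyde group moves in one, a hydrogen atom in the other. The heteroatom is a nitrogen here and an oxygen there. One ring keeps its size; the other molecule goes from two fused rings to one. An amino group stands in one molecule alone.

What do the lists of forming and breaking bonds say side by side? One or more of the bonds that form or break in the second reaction end at a hydrogen atom, in the first reaction none does; both start from one molecule and end as one.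

What does the zero-point energy do to each barrier? Adding zero-point energy moves the second reaction's barrier by -3.2 kcal/mol and the first reaction's by -1.3 kcal/mol: the second reaction's step is the lower by 1.9 kcal/mol.

And the step from enthalpy to free energy? Going from enthalpy to free energy (harmonic, 1 atm) moves the first reaction's barrier by +0.8 kcal/mol and the second's by +0.3 kcal/mol: about the same step in both.

What does the change of standard state do? A move of the standard state from 1 atm to 1 M changes neither free-energy barrier: one species goes in and one saddle point comes out in each reaction.

Where does each zero-point step stand among other computed reactions of its kind? -1.3 kcal/mol is the first reaction's zero-point step; the 4,051 computed reactions from one molecule with no hydrogen among the atoms whose bonds form or break have a median of -1.8 kcal/mol, with the first tenth at -3.3 kcal/mol and the last at -0.8 kcal/mol: it lies between the two tenths. The second reaction's zero-point step, -3.2 kcal/mol, lies between the first and the last tenth of the 2,900 computed reactions from one molecule with a hydrogen among the atoms whose bonds form or break: median -3.7 kcal/mol, first and last tenth -5.5 kcal/mol and -2.6 kcal/mol.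

How do the two barriers stand to each other at the two ends of the walk? In electronic energy the two barriers lie within 1.0 kcal/mol of each other; in free energy (low modes after Grimme, 1 M) the first reaction's is the higher by 1.8 kcal/mol.

How often do pairs of this kind show that order of zero-point steps? As in 81 of 100 pairs of this kind, the reaction with a hydrogen among the atoms whose bonds form or break has the lower zero-point step.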